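In the reaction as drawn, `C[n:6]1[n:5][c:9](-c2ccc([N+](=O)[O-])cc2)[o:4][c:7]1=O>>C[N-:6][N+:5]#[C:9]c1ccc([N+](=O)[O-])cc1.O=[C:7]=[O:4]`, two of the reacting atoms bear a substituent outside the heterocycle: a methyl group sits on N6 and a para-nitrophenyl group on C9. The step drawn here, read from left to right, is a loss of carbon dioxide from a 1,3,4-oxadiazol-2(3H)-one to a nitrile imine. The reactant contains one five-membered ring, the heterocycle, and one benzene ring, whose nitro group stands para to its link to the heterocycle. Around the heterocycle, N6 is bonded to N5 and C7, N5 is doubly bonded to C9, and O4 bridges C9 and C7. C7 also bears a carbonyl oxygen that has no label. Neither N6 nor C9 carries a hydrogen, and the heterocycle bears no formal charge as drawn. Two bonds break, C9-O4 and N6-C7; each is a ring bond, and the two share no atom. O4 leaves C9 and stays on C7, where C7-O4 rises to a double bond. C7, now free of N6, has two double bonds to oxygen in carbon dioxide. The remaining atoms form the open chain of the nitrile imine. There, C9-N5 is drawn as a triple bond, and C9 has two neighbours, N5 and a carbon of the aryl group. N5 carries a formal positive charge. N6, bonded to N5 and the methyl carbon, carries a formal negative charge. The zero of every barrier is the reactant at its lowest located minimum; all barriers rest on electronic energies from B3LYP-D3(BJ)/def2-SVP; a solvent model enters by single points alone, on the geometries optimised in the gas phase. This step's barrier is 52.8 kcal/mol in a conductor-like polarizable continuum model of acetonitrile and 53.3 kcal/mol in the SMD (solvation model based on density) continuum model of acetonitrile; the shift with the change of model is +0.5 kcal/mol. Looking at all 111 counted steps of this class, the barrier shifts by a median of +0.5 kcal/mol, in eight of ten steps by +0.2 kcal/mol to +0.8 kcal/mol; this step belongs to those counted and lies within that span. With a further step of the class in view, the barrier in the SMD model of acetonitrile is estimated as the one in the conductor-like model of acetonitrile plus 0.5 kcal/mol; that estimate has a margin of 0.3 kcal/mol, the span's greatest distance from the median; such a margin leaves each model's own error aside; the margin of this class is larger than half of its median shift (0.3 kcal/mol against 0.5 kcal/mol): in eight of ten counted steps the barrier shifts the same way, by +0.2 kcal/mol at one end and +0.8 kcal/mol at the other. Put to this step, the rule gives 52.8 kcal/mol plus 0.5 kcal/mol, or 53.3 kcal/mol: to the tenth the barrier computed in the SMD model of acetonitrile; with nothing added the gap would be 0.5 kcal/mol.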